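Here is our molecule on the board: `C1(=[O:3])[c:10]2c(C(=O)C(OC)=C1N)cc[n:4][c:9]2-[c:5]1[cH:2]ccc[c:7]1[N+:8]([O-])=[O:1]`. We begin at the methoxy group on the quinone ring, step past the amino group to the carbonyl carbon bearing O3, cross fusion carbon C10 and arrive at C9, which sits beside N4 in the pyridine ring. From C9 a single bond runs to C5 of the nitrophenyl ring, and C9-C5 is our moving part. What happens here is a biaryl-type turn through the plane. Next to the axis, C7 bears a nitro group, C2 bears a hydrogen, C10 belongs to a fused ring and N4 is bare. The structures and energies stem from the neural network potential OrbMol v2. Before we open its output, we set down a blind forecast.

The forecaster, seeing only the drawing and the motion, placed the rings well away from coplanarity at the start, to relieve the contact between the peri carbonyl and the ortho groups. It also suspected that the nitro group leaned over the electron-poor quinone face while staying partly twisted from its own ring. It judged the specified passage the easier of the flat arrangements, because the bulky nitro group passed the bare nitrogen rather than the carbonyl. It charged the largest share of the barrier to H2 pressing against O3 and C10, a tight peri contact resembling a hindered aryl naphthalene, softened a little by weak attraction between hydrogen and oxygen. It added a further cost for the nitro group, which had to rotate almost perpendicular to its ring, losing conjugation, while its oxygens met the nitrogen lone pair. Finally it allowed that bending of the exocyclic bonds and the quinone ring relieved some strain, and it committed to a total on that basis.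

Now we open the calculation. What does the turn cost? Counting starts at the first minimum, with gas-phase electronic energy. The turn takes a climb of 15.0 kcal/mol to the saddle point. The path was traced from a single starting conformer. On the barrier the forecaster said 13.5 kcal/mol, which is 1.5 kcal/mol too low. End minus start comes to 0.2 kcal/mol, and the two count as level. The potential was built to copy ωB97M-V/def2-TZVPD. Now we look along C9-C5 from the phenyl side. How far does the turn swing? At the top of the barrier the twist about C9-C5 comes to 9°; it is about 80° in the starting form and about 90° in the final form. On the twist at the start the forecaster gave 62°, which is about 18° too narrow. At the top of the barrier C10 faces C2 and N4 faces C7. At the top of the barrier the torsion C10-C9-C5-C7 comes to 168°. Where C10 passes C2, the nearest approach is O3···H2 at 1.99 Å, and where N4 passes C7, N4···N8 closes to 2.50 Å at the top of the barrier. C9-C5 stays at 1.50 Å throughout. A turn about C7-N8 comes with the motion. A final note goes on the board. A second flat form, C10 beside C7, was left out.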